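Bonds to break, as drawn in `COc1ccc([N:5]2[C:4](=O)[CH2:2][C:3]2(C)C)cc1>>COc1ccc([N:5]=[C:4]=O)cc1.C[C:3](C)=[CH2:2]`: C2-C4 and C3-N5. As drawn, from left to right, this step is a [2+2] cycloreversion of a beta-lactam to an alkene and an isocyanate. No pair of atoms that starts unbonded ends up bonded. The reactant is `COc1ccc([N:5]2[C:4](=O)[CH2:2][C:3]2(C)C)cc1`, a four-membered lactam. Going round its ring: N5, C4, C2, C3, and back to N5. N5 is the amide nitrogen, and outside the ring it carries a benzene ring with a methoxy group para to it. C4 is the carbonyl carbon, with its oxygen outside the ring and no hydrogen. C2 is a methylene carbon with two hydrogens. C3 carries two methyl groups and no hydrogen. The two cuts run through opposite sides of the lactam ring and split it into two molecules: `COc1ccc([N:5]=[C:4]=O)cc1` and `[CH2:2]=[C:3](C)C`. In the isocyanate, N5-C4 gains double-bond character, and C4 now bears two double bonds, one to N5 and one to its oxygen. N5 now has the benzene ring and C4 as its two neighbours. In the alkene, C2-C3 rises to a double bond, which gives a terminal methylene end at C2 and a disubstituted end at C3. Geometries from B3LYP-D3(BJ)/def2-SVP; on them electronic energies in the gas phase, barriers from the reactant at its lowest located minimum. This step's barrier is 45.9 kcal/mol at B3LYP-D3(BJ)/def2-SVP and 42.2 kcal/mol at B3LYP-D3(BJ)/def2-TZVP: it moves by -3.7 kcal/mol. The class's own record, 46 steps computed alike: a median move of -4.9 kcal/mol, eight of ten from -5.3 kcal/mol to -4.2 kcal/mol: this step lies over the upper end of that span. The B3LYP-D3(BJ)/def2-TZVP barrier of a next step computed alike is estimated from its B3LYP-D3(BJ)/def2-SVP barrier by adding the class's median, and 0.7 kcal/mol is the allowance: in eight of ten cases or more a counted step stayed within the allowance. Left as it stands, this step's 45.9 kcal/mol at B3LYP-D3(BJ)/def2-SVP lies 3.7 kcal/mol from its barrier at B3LYP-D3(BJ)/def2-TZVP; adding the median gives 41.0 kcal/mol and leaves 1.2 kcal/mol: outside the allowance. The 46 steps counted do not include this step.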